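`CC(=O)OC[C@@:3]1([Se@:9](C)=[O:1])CCC[CH2:6]1`

I start with the groups. The reactant holds a five-membered carbon ring. C3 sits in that ring and carries an acetoxymethyl group and the selenium Se9. Se9 bears a methyl group and the oxygen O1. C6 stands next to C3 in the ring and carries H6. The step as drawn is `CC(=O)OC[C@@:3]1([Se@:9](C)=[O:1])CCC[CH2:6]1>>CC(=O)OC[C:3]1=[CH:6]CCC1.C[Se:9][OH:1]`.

The step drawn here, read from left to right, is a selenoxide syn elimination.

I commit to the bonds. H6-C6 breaks. C3-Se9 breaks. H6-O1 forms. C6-C3 rises to a double bond. Se9-O1 drops to a single bond.

What would one expect from these structures? The forecaster reasoned that the carbon-selenium bond was weak and long and that the selenoxide oxygen was strongly basic. It reasoned that the tertiary centre at C3 and the ring should bring the barrier below a typical secondary case. The forecaster expected a clearly downhill step. It reasoned that a polar selenoxide gave way to a neutral selenenic acid with a good oxygen-hydrogen bond, and that the ring would tolerate the new double bond.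

Now I need a height. What follows is electronic energy at ωB97M-V/def2-TZVP on geometries from B3LYP-D3(BJ)/def2-SVP in the gas phase, with each barrier counted from the reactant at its lowest located minimum, wherever nothing else is named. The calculation gives a barrier of 23.2 kcal/mol at ωB97M-V/def2-TZVP//B3LYP-D3(BJ)/def2-SVP in the gas phase, in electronic energy, above the reactant at its lowest located minimum. On the climb itself, the blind forecast of 21.0 kcal/mol for the barrier in electronic energy above the reactant at its lowest located minimum at ωB97M-V/def2-TZVP//B3LYP-D3(BJ)/def2-SVP in the gas phase turned out 2.2 kcal/mol too low.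

That is one saddle point, and I can quote it in several ways. Zero-point energy comes next, with a barrier of 19.7 kcal/mol at ωB97M-V/def2-TZVP//B3LYP-D3(BJ)/def2-SVP in the gas phase, in electronic energy with zero-point energy, above the reactant at its lowest located minimum. For enthalpy I write down a barrier of 19.3 kcal/mol at ωB97M-V/def2-TZVP//B3LYP-D3(BJ)/def2-SVP in the gas phase, in enthalpy, above the reactant at its lowest located minimum.

The free energy of activation is the free-energy difference between the transition state and the reactant, the quantity that enters a rate expression. Here I take a barrier of 20.4 kcal/mol at ωB97M-V/def2-TZVP//B3LYP-D3(BJ)/def2-SVP in the gas phase, in free energy (harmonic, 1 atm), above the reactant at its lowest located minimum. The treatment of low modes gives a barrier of 20.0 kcal/mol at ωB97M-V/def2-TZVP//B3LYP-D3(BJ)/def2-SVP in the gas phase, in free energy (low modes after Grimme, 1 atm), above the reactant at its lowest located minimum. With the other standard state I note a barrier of 20.4 kcal/mol at ωB97M-V/def2-TZVP//B3LYP-D3(BJ)/def2-SVP in the gas phase, in free energy (harmonic, 1 M), above the reactant at its lowest located minimum and a barrier of 20.0 kcal/mol at ωB97M-V/def2-TZVP//B3LYP-D3(BJ)/def2-SVP in the gas phase, in free energy (low modes after Grimme, 1 M), above the reactant at its lowest located minimum.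

Now I keep the geometries and change the method. On the geometries optimised at B3LYP-D3(BJ)/def2-SVP, the saddle point's and those of the minima on both sides, the barrier in electronic energy above the reactant at its lowest located minimum in the gas phase comes to 14.7 kcal/mol at B3LYP-D3(BJ)/def2-SVP, 17.2 kcal/mol at B3LYP-D3(BJ)/6-31G(d), 17.8 kcal/mol at B3LYP-D3(BJ)/def2-TZVP, 21.1 kcal/mol at M06-2X/6-31G(d) and 23.2 kcal/mol at ωB97M-V/def2-TZVP. I set each of the others against the geometry's own level. Set against B3LYP-D3(BJ)/def2-SVP, B3LYP-D3(BJ)/6-31G(d)//B3LYP-D3(BJ)/def2-SVP raises the barrier, counted from the reactant at its lowest located minimum, by 2.5 kcal/mol; both barriers are in electronic energy in the gas phase. In the same way, set against B3LYP-D3(BJ)/def2-SVP, B3LYP-D3(BJ)/def2-TZVP//B3LYP-D3(BJ)/def2-SVP raises the barrier, counted from the reactant at its lowest located minimum, by 3.1 kcal/mol; both barriers are in electronic energy in the gas phase. Likewise, set against B3LYP-D3(BJ)/def2-SVP, M06-2X/6-31G(d)//B3LYP-D3(BJ)/def2-SVP raises the barrier, counted from the reactant at its lowest located minimum, by 6.4 kcal/mol; both barriers are in electronic energy in the gas phase.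

Solvent comes last. At B3LYP-D3(BJ)/def2-SVP, in electronic energy, a conductor-like polarizable continuum model of acetonitrile in place of the gas phase raises the barrier, counted from the reactant at its lowest located minimum, by 2.0 kcal/mol. Swapping the model, at B3LYP-D3(BJ)/def2-SVP, in electronic energy, the SMD (solvation model based on density) continuum model of acetonitrile in place of the gas phase raises the barrier, counted from the reactant at its lowest located minimum, by 1.4 kcal/mol. I turn to a second solvent. At B3LYP-D3(BJ)/def2-SVP, in electronic energy, a conductor-like polarizable continuum model of toluene in place of the gas phase raises the barrier, counted from the reactant at its lowest located minimum, by 1.1 kcal/mol. Swapping the model once more, at B3LYP-D3(BJ)/def2-SVP, in electronic energy, the SMD (solvation model based on density) continuum model of toluene in place of the gas phase moves the barrier, counted from the reactant at its lowest located minimum, by 0.5 kcal/mol: the two values count as about the same.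

Now I ask where the step leads. The geometry's own level gives a reaction energy of -9.2 kcal/mol at B3LYP-D3(BJ)/def2-SVP in the gas phase, in electronic energy, between the minima at the two ends of the path. The path ends on a reaction energy of -6.9 kcal/mol at ωB97M-V/def2-TZVP//B3LYP-D3(BJ)/def2-SVP in the gas phase, in electronic energy, between the minima at the two ends of the path. I also write down a reaction energy of 2.4 kcal/mol at ωB97M-V/def2-TZVP//B3LYP-D3(BJ)/def2-SVP in the gas phase, in electronic energy, between the separate, relaxed molecules of the two sides. The blind forecast of -12.0 kcal/mol for the reaction energy in electronic energy between the separate, relaxed molecules of the two sides at ωB97M-V/def2-TZVP//B3LYP-D3(BJ)/def2-SVP in the gas phase turned out 14.4 kcal/mol too low.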